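`C[Si](C)(C)[C:8]1=[C:7](Cl)[C@H:5]2CC[C@@H:1]1[C:9]2=[O:4]`

Two bonds have to break in this step, C5-C9 and C1-C9, and no bond forms between atoms that start apart; the reaction as drawn is `C[Si](C)(C)[C:8]1=[C:7](Cl)[C@H:5]2CC[C@@H:1]1[C:9]2=[O:4]>>C[Si](C)(C)[C:8]1=[CH:1]CC[CH:5]=[C:7]1Cl.[C-:9]#[O+:4]`. The step drawn here, read from left to right, is a cheletropic loss of carbon monoxide from a cyclic ketone to a diene.

In the ketone `C[Si](C)(C)[C:8]1=[C:7](Cl)[C@H:5]2CC[C@@H:1]1[C:9]2=[O:4]`, C9 is the carbonyl carbon, double-bonded to O4, and it forms a one-atom bridge between C5 and C1. C5 and C1 each carry one hydrogen. They are also joined through two methylene carbons on one side and through C7 and C8 on the other. C7 and C8 share the double bond of the ring; C7 bears the chlorine and C8 the trimethylsilyl group. C5-C9 lies next to the carbon with chlorine, C1-C9 next to the carbon with silicon.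

Both bonds to be broken run to C9, and C9 leaves with O4 as carbon monoxide, `[C-]#[O+]`. Counting atoms is quick: the ketone loses one carbon and one oxygen and nothing else. What stays behind is the diene `C[Si](C)(C)[C:8]1=[CH:1]CC[CH:5]=[C:7]1Cl`, which keeps a six-membered ring. In that ring C5-C7 rises to a double bond, C8-C1 rises to a double bond, and C7-C8 drops to a single bond; in the departing carbon monoxide, C9-O4 rises to a triple bond. The two methylene carbons keep their hydrogens and end up between C1 and C5 in the new ring. C1 and C5 keep their hydrogens as well. Chlorine stays on C7 and the trimethylsilyl group stays on C8.

Someone holding this ketone wants a few plain answers from the calculation. What follows is electronic energy at B3LYP-D3(BJ)/def2-SVP in the gas phase, with each barrier counted from the minimum at the reactant end of the path, wherever nothing else is named. Likewise, bond orders are Wiberg bond orders in the IAO basis. The path has a single stage.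

Where does the transition state lie? The transition state is reached at 49% of the stretch of the path in which the bonds change. The bonds to look at there are C5-C9 and C1-C9. Once 49% of the stretch of the path in which the bonds change lies behind, the electronic energy at B3LYP-D3(BJ)/def2-SVP in the gas phase has come to 34.5 kcal/mol above the minimum at the reactant end of the path; C5-C9 measures 2.14 Å (bond order 0.37), C1-C9 measures 2.07 Å (0.41).

How far have the bond changes come at that point? Judged by how far the bond changes have come at the transition state, 57% on average (under 40% early, over 60% late), the transition state is central; the per cent of the stretch says where it lies on the way, which is another measure.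

How high is the climb from this ketone? The climb comes out as a 34.5 kcal/mol barrier above the minimum at the reactant end of the path, in electronic energy at B3LYP-D3(BJ)/def2-SVP in the gas phase. Beside it stands a 38.3 kcal/mol barrier above the minimum at the reactant end of the path, in electronic energy at ωB97M-V/def2-TZVP//B3LYP-D3(BJ)/def2-SVP in the gas phase.

And what is left of C5-C9 and C1-C9 towards the close of the stretch? Once 99% of the stretch of the path in which the bonds change lies behind, the electronic energy at B3LYP-D3(BJ)/def2-SVP in the gas phase has come to 19.3 kcal/mol above the minimum at the reactant end of the path; C5-C9 measures 2.65 Å (bond order 0.05), C1-C9 measures 2.61 Å (0.05). The point at 99% of that stretch is not the path's end: its energy stands 10.6 kcal/mol above the minimum at the product end of the path. The calculation gives a reaction energy that comes to 8.7 kcal/mol between the minima at the two ends of the path, in electronic energy at B3LYP-D3(BJ)/def2-SVP in the gas phase.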